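Start with what sits on the reacting atoms in `Fc1c(F)c(F)c([N:9]=[N+:1]=[N-:6])c(F)c1F.CN(C)C(=O)[C:2]#[N:7]>>CN(C)C(=O)[c:2]1[n:9](-c2c(F)c(F)c(F)c(F)c2F)[n:1][n:6][n:7]1`. The step drawn here, read from left to right, is a 1,3-dipolar cycloaddition of an organic azide to a cyano group. The azide is a chain of three nitrogens: N9, N1 and N6. N9 is the end that carries the aromatic ring, a benzene ring with fluorine on all five remaining carbons, so both positions flanking the carbon attached to N9 hold fluorine. N1, in the middle, has the formal positive charge, and N6, at the free end, has the formal negative charge and bears no other group. In the partner, C2 and N7 make up the cyano group, joined by a triple bond. C2 is attached to the carbonyl carbon of a dimethylamide group, whose nitrogen bears two methyl groups, and N7 is the bare end with nothing else on it. Two bonds form, and both join the two molecules: N9-C2 links the nitrogen carrying the aromatic ring to the cyano carbon, and N6-N7 links the free azide end to the cyano nitrogen. C2-N7 is a triple bond in the cyano group and a bond inside the ring of the product. That product is `CN(C)C(=O)[c:2]1[n:7][n:6][n:1][n:9]1-c1c(F)c(F)c(F)c(F)c1F`: a five-membered ring of one carbon and four nitrogens, a tetrazole, with the formal charges of the azide gone. In it C2 bears the amide carbonyl and N9 bears the fluorinated ring. One level throughout, B3LYP-D3(BJ)/def2-SVP, gas phase, geometries and harmonic frequencies included; in this class two molecules meet at the saddle point; each barrier is taken from the separated molecules. Zero-point energy is what a molecule's vibrations keep at absolute zero; a barrier takes in its change from starting point to saddle point. This step's barrier: 15.0 kcal/mol in electronic energy, 15.9 kcal/mol with zero-point energy; the correction is +0.9 kcal/mol. 31 of this class's steps give a median correction of +0.9 kcal/mol; their middle four fifths span +0.7 kcal/mol to +1.1 kcal/mol; the step told here lies inside that range. To estimate a further step of this class, add 0.9 kcal/mol to its electronic barrier and expect to be within 0.2 kcal/mol, as for at least four in five counted steps. Applied here the rule yields 15.9 kcal/mol, the calculation 15.9 kcal/mol; that leaves 0.0 kcal/mol, which is inside the margin.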